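In `CC(=O)OC[C:1](=[O:5])[CH:10]=[C:3]=[O:6].[CH:2]#[CH:7]>>CC(=O)OC[c:1]1[o:5][cH:2][cH:7][c:3](=[O:6])[cH:10]1`, C1 carries the acetoxymethyl group, a methylene with an ester on it, and is double-bonded to the carbonyl oxygen O5. C1 is also joined to C10, which bears one hydrogen and is double-bonded to the ketene carbon C3, and O6 sits on C3. On C2 and C7, the two carbons of acetylene, there is nothing but hydrogen.

What happens to these atoms?

The step drawn here, read from left to right, is a [4+2] cycloaddition of an alpha-oxoketene with an alkyne to a 4H-pyran-4-one.

O5-C2 and C3-C7 form. The product has a six-membered ring.

How high should the climb be? From the structures one would expect the acetoxymethyl group to have almost no electronic say at the reacting ends. The forecaster reasoned that the ketene would be highly reactive. It thought unactivated acetylene would be a poor partner, and it judged that the cumulated ketene would offset part of that.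

How far down should the step go? The forecaster argued that a triple bond would become a double bond and the cumulated ketene double bond would be consumed. It expected two new sigma bonds and a stabilised ring to push the energy of reaction further down.

Now the height of the saddle point. What follows is electronic energy at ωB97M-V/def2-TZVP on geometries from B3LYP-D3(BJ)/def2-SVP in the gas phase wherever nothing else is named, with each barrier counted from the separated molecules. The calculation gives a barrier of 22.5 kcal/mol in electronic energy above the separated molecules at ωB97M-V/def2-TZVP//B3LYP-D3(BJ)/def2-SVP in the gas phase. The blind forecast of 27.0 kcal/mol for the barrier in electronic energy above the separated molecules at ωB97M-V/def2-TZVP//B3LYP-D3(BJ)/def2-SVP in the gas phase lies 4.5 kcal/mol over the calculated value.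

What does the kind of energy do to that figure? With zero-point energy the count arrives at a barrier of 23.8 kcal/mol in electronic energy with zero-point energy above the separated molecules at ωB97M-V/def2-TZVP//B3LYP-D3(BJ)/def2-SVP in the gas phase. The enthalpy of activation is the heat content of the saddle point minus that of the starting molecules, with thermal motion and the pressure-volume term counted in. The thermal count then stands at a barrier of 23.0 kcal/mol in enthalpy above the separated molecules at ωB97M-V/def2-TZVP//B3LYP-D3(BJ)/def2-SVP in the gas phase. The next kind brings a barrier of 33.5 kcal/mol in free energy (harmonic, 1 atm) above the separated molecules at ωB97M-V/def2-TZVP//B3LYP-D3(BJ)/def2-SVP in the gas phase. A different treatment of the low modes yields a barrier of 33.9 kcal/mol in free energy (low modes after Grimme, 1 atm) above the separated molecules at ωB97M-V/def2-TZVP//B3LYP-D3(BJ)/def2-SVP in the gas phase. A change of standard state gives a barrier of 31.6 kcal/mol in free energy (harmonic, 1 M) above the separated molecules at ωB97M-V/def2-TZVP//B3LYP-D3(BJ)/def2-SVP in the gas phase. Both changes at once give a barrier of 32.1 kcal/mol in free energy (low modes after Grimme, 1 M) above the separated molecules at ωB97M-V/def2-TZVP//B3LYP-D3(BJ)/def2-SVP in the gas phase.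

Where does the count begin? The two partners also form a complex at the reactant end of the path, and that minimum is a starting point of its own. From there the climb comes to a barrier of 25.2 kcal/mol in electronic energy above the complex of the two partners at ωB97M-V/def2-TZVP//B3LYP-D3(BJ)/def2-SVP in the gas phase. Counted from the complex of the two partners the barrier in electronic energy at B3LYP-D3(BJ)/def2-SVP in the gas phase is 3.5 kcal/mol higher than counted from the separated molecules. Keep basis-set superposition in mind: with a double-zeta basis, partners that sit close use each other's basis functions, so the complex and the saddle point both come out a few kcal/mol too low relative to the separated molecules.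

Where does the step lead?

The step has a reaction energy in electronic energy between the minima at the two ends of the path at ωB97M-V/def2-TZVP//B3LYP-D3(BJ)/def2-SVP in the gas phase that comes to -53.7 kcal/mol. It also has a reaction energy in electronic energy between the minima at the two ends of the path at B3LYP-D3(BJ)/def2-SVP in the gas phase that comes to -58.0 kcal/mol. It further has a reaction energy in electronic energy between the separate, relaxed molecules of the two sides at ωB97M-V/def2-TZVP//B3LYP-D3(BJ)/def2-SVP in the gas phase that comes to -56.4 kcal/mol. The blind forecast of -60.0 kcal/mol for the reaction energy in electronic energy between the separate, relaxed molecules of the two sides at ωB97M-V/def2-TZVP//B3LYP-D3(BJ)/def2-SVP in the gas phase lies 3.6 kcal/mol under the calculated value.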